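Look at the drawing first: `c1cc(/[N:1]=[CH:11]/[C@@H]([C@@H](CC)C)C)ccc1F.[OH:7][C:2]([C@@H]1CCC[N:4]1[C:10]1=[CH:3]COCC1)=O>>[O-:7][C:2](=O)[C@H]1/[N+:4](=[C:10]2/CCOC[C@@H:3]2[C@@H:11]([NH:1]c2ccc(F)cc2)[C@@H]([C@@H](CC)C)C)CCC1`. C11 is the imine carbon. It bears one hydrogen and a branched alkyl chain, and N1 beside it carries a para-fluorophenyl ring. C3 is a ring carbon with one hydrogen, double-bonded to C10 in a six-membered ring that holds one oxygen. C10 bears N4, the nitrogen of the five-membered proline ring, and the ring carbon beside N4 carries the acid group, made up of C2, O7 and H7.

The change drawn is an addition of a proline enamine to an imine.

Two bonds form and one breaks: C11-C3 forms, N1-H7 forms and H7-O7 breaks. In the drawn product, C10-C3 drops to a single bond, N4-C10 rises to a double bond and C11-N1 becomes a single bond. N4 carries a positive charge there and O7 a negative one.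

The forecaster reasoned that protonation was needed to drive the attack of C3 on C11. It expected H7 to remain shared between O7 and N1 at the saddle point. That should give an N1-H7 distance somewhat longer than a normal bond to hydrogen. The forecaster judged that the protonated imine would be strongly electrophilic and would draw C3 in close. It expected the branched chain on C11 and the substituted C3 to hold the partners slightly apart. For the barrier, the forecaster reasoned that contact between the partners would keep the electronic energy down. It expected the joining of two molecules into one ordered structure to carry a free-energy cost. The substituents on C11 and C3 and the charge separation should add to that cost.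

The optimised transition state shows 2.26 Å for C11-C3 and 1.05 Å for N1-H7 and 1.67 Å for H7-O7 at the saddle point. Set beside that, the reactant has H7-O7 measuring 1.01 Å in the path's first minimum, and the product has C11-C3 measuring 1.57 Å in the path's last minimum and N1-H7 measuring 1.02 Å at the end of the path.

The blind guess of 2.05 Å for C11-C3 at the saddle point lay 0.21 Å too short. Turning to the nitrogen side, the forecast of 1.20 Å for N1-H7 was 0.15 Å too long.

How far has each bond changed? Wiberg bond orders stem from GFN2-xTB. The saddle point has a C11-C3 bond order of 0.32 in the transition structure, an N1-H7 bond order of 0.80 and an H7-O7 bond order of 0.08. Around the enamine unit, the computation finds a C10-C3 bond order of 1.40 and an N4-C10 bond order of 1.36. The imine and the acid group contribute a C11-N1 bond order of 1.41 and an O7-C2 bond order of 1.44.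

Now the energy. Barriers start from the separate molecules, as gas-phase free energy (1 atm, 298 K, low modes after Grimme), where nothing else is named. The neural network potential OrbMol v2 gave both energies and geometries. The climb comes out as a 25.3 kcal/mol barrier. As for the height, the blind forecast of 20.0 kcal/mol for the barrier turned out 5.3 kcal/mol too low. For the two sides of the step, the figure is a 12.5 kcal/mol reaction energy between the separated, relaxed molecules of both sides. The barrier is that of one starting conformer. The potential was built to copy ωB97M-V/def2-TZVPD. The energy of the saddle point was lowered by three tenths of a kcal/mol, to match DFT on related steps.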